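The step reads `CC(C)=CC[C:2]([C@@H](C)CCC[C@]1(C)CO[C@@H](CO)CO1)=[O:5].[RuH:1]<-1<-2<-3<-4<-5<-6(<-[cH]7[cH]2[c]6([cH]3[cH]5[c]47C(C)C)C)[N](CC[NH2:4]1)S(=O)(=O)C>>CC(C)=CC[C@@H:2]([C@@H](C)CCC[C@]1(C)CO[C@@H](CO)CO1)[OH:5].[Ru:1]1<-2<-3<-4<-5<-6(<-[c]7(C)[cH]6[cH]5[c]4(C(C)C)[cH]2[cH]37)[N](CC[NH:4]1)S(=O)(C)=O`. By the drawing, C2-H1 and O5-H4 form while Ru1-H1 and N4-H4 break. The step is a transfer of two hydrogens, one from ruthenium and one from nitrogen, to a carbonyl group. Reading the metal first, in the starting complex Ru1 carries cymene and a mesylated ethylenediamine. Ru1 also carries the hydride H1, and N4 of the diamine carries the proton H4. The partner is a ketone, with C2 bonded to O5, to a prenyl arm and to a branched carbon whose chain ends in an oxygen-containing ring with a hydroxymethyl group. The source of both geometries and energies is a neural network potential named OrbMol v2. At the start and at the end the two molecules lie together as a single complex.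

The forecaster saw the structures, the type of step, the method and a remark on the start, but no number. The forecaster reasoned that the carbonyl could take H1 from Ru1 and H4 from N4 from outside the coordination sphere of the metal, with no ligand leaving, in one concerted passage through a ring of atoms. It judged that a hydrogen bond from N4-H4 to O5 polarised the carbonyl at the start and helped to keep the barrier low, and that the electron-rich cymene ring and the anionic sulfonamide nitrogen made the hydride fairly nucleophilic. Against this it weighed C2, a dialkyl ketone carbon that it took to be less electrophilic than an aryl ketone or aldehyde carbon (mistakenly for the aryl ketone, which conjugation usually makes the less electrophilic of the two ketones), and whose branched neighbour and prenyl-type arm added strain as it approached the crowded metal. It also reasoned that the gas phase gave a polar saddle point no outside help, and it settled on a moderate barrier. It expected the amido metal fragment to gain from nitrogen donation into the metal and probably from a hydrogen bond of the new alcohol, and it judged that the new bonds roughly paid for the lost carbonyl pi bond and metal hydride, leaving the step slightly uphill. It placed the saddle point somewhat late in proton transfer, with hydride transfer leading and Ru1-H1 only modestly stretched.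

Turning to the calculation, the hydride still bridges metal and carbon at the transition state, nearer to carbon, while the proton is on the move. At the saddle point C2-H1 measures 1.23 Å, and Ru1-H1 reads 1.94 Å at the saddle. The guess for C2-H1 in the transition state, 1.55 Å, lay 0.32 Å too long, and the guess for Ru1-H1 at the transition state, 1.73 Å, turned out 0.21 Å too short. At the saddle point O5-H4 stands at 1.33 Å, and at the saddle point N4-H4 comes to 1.18 Å. With the proton still nearer to nitrogen, the saddle point lies earlier in proton transfer than the forecaster placed it. The angle Ru1-H1-C2 measures 155° at the transition state, and the angle N4-H4-O5 is 167° in the transition state. O5-C2 comes to 1.33 Å at the transition state, and Ru1-N4 stands at 2.10 Å in the transition structure. No bond lengths are given for the start and the end, as too few were checked. The path runs through to the alcohol, and it is less sure that no ion pair, with the hydride alone moved, lies on the way behind a saddle point of its own.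

OrbMol v2 was fitted to ωB97M-V/def2-TZVPD; a small network trained at that level on like steps corrected its electronic energies. The electronic energies include no zero-point energy, and a hydrogen moves in this step. Values are gas-phase electronic energy, counted from the starting form. This step carries an activation barrier of 19.8 kcal/mol. Only one starting arrangement and conformer of the partners was followed. The forecast of 10.0 kcal/mol for the barrier proved 9.8 kcal/mol too low. Counted from the start, the final form is 3.9 kcal/mol higher. For end minus start the forecast came to 3.0 kcal/mol, 0.9 kcal/mol too low.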